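How high is the barrier for this step? Hold that question for a moment and look at the drawing with me. Here is the step: `[CuH:5]<-1(<-[CH:1](=[CH2:2]1)C(OC[C@H](Br)CBr)=O)<-[C:3]1N(c2c(cc(C)cc2C)C)C=CN1c1c(cc(C)cc1C)C>>[Cu:5](<-[C:3]1N(C=CN1c1c(cc(C)cc1C)C)c1c(cc(cc1C)C)C)[C@@H:1](C(=O)OC[C@@H](CBr)Br)[CH3:2]`. What happens here is the shift of a hydride from copper to the end carbon of a bound alkene.

What sits on the metal? In the starting complex Cu5 holds a dimesityl imidazolylidene carbene. Its carbene carbon is C3, and that ring stays on Cu5 from start to end. Besides C3, Cu5 carries H5 and holds the alkene C1-C2 side-on. C2 is a methylene end, and C1 carries an ester whose alcohol part ends in a dibromopropyl group. Both energies and geometries were obtained with OrbMol v2 (a neural network potential); OrbMol v2 aims to copy ωB97M-V/def2-TZVPD, and a small network trained at this level on similar steps corrected geometries and energies alike.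

Which atoms move? As drawn, C2-H5 forms, and Cu5-H5 and Cu5-C2 break. Now read the other side of the drawing. C1 stays on Cu5, with a single bond to C2, and C2 has become a methyl group that holds the former H5. You are left with an alkyl copper that has the ester on the carbon attached to the metal.

Which way round does the hydrogen go? The drawing set the direction of addition, the calculation did not find it, and the direction with Cu5 on C2 is not told here. And do the bromine-bearing carbons compete for the hydride? Whether the hydride would take another group of the molecule first was not examined. Which spin state applies? The complex was taken as a singlet throughout.

Now take the shape, and follow H5 first. Cu5-H5 passes from 1.55 Å in the starting form to 1.56 Å at the top of the barrier. And its new partner? C2-H5 runs from 1.72 Å at the top of the barrier to 1.09 Å in the final form. What does the alkene do meanwhile? At the top of the barrier Cu5-C2 stands at 1.98 Å; it is 1.99 Å in the starting form and 2.93 Å in the final form. In the starting form C1-C2 is 1.39 Å, at the top of the barrier 1.44 Å, in the final form 1.52 Å. And the bonds that stay on copper? Cu5-C3 is 1.92 Å both at the top of the barrier and in the final form. Cu5-C1 is 1.97 Å in the final form.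

Back to the opening question. Counting starts at the starting minimum, in gas-phase electronic energy. Your answer is a barrier that comes to 5.5 kcal/mol. The barrier belongs to a single initial conformer. The end lies 26.0 kcal/mol below the start. The final form faces an activation barrier of 31.5 kcal/mol for the way back. The electronic energies contain no zero-point energy, and a hydrogen moves in this step.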